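Here is the structure. `[c:8]1([c:11](-[c:1]2[c:3](cc(c[c:2]2[O:10]C)OC)[O:6]C)[n:9]2[cH:4]cccc2n1)/[CH:5]=[CH:7]/C(/C=C/c1ccccc1)=O` I start at the plain phenyl ring at one end. An alkene leads from it to a ketone. A second alkene runs on through C7 to C5, and C5 sits on C8. C8 belongs to a five-membered ring. That ring is fused through N9 to a six-membered ring, and H4 sits on the carbon bonded to N9. C11 is the ring atom between C8 and N9. From C11 one bond reaches C1 of a benzene ring with three methoxy groups. That bond, C1-C11, is the moving part. The motion is a rotation around the bond between two aromatic rings, through the plane. Of the four atoms beside the axis, C8 bears an alkene or imine carbon, N9 belongs to a fused ring, C2 bears a methoxy group and C3 bears a methoxy group. A neural network potential named OrbMol v2 provided both geometries and energies.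

The forecaster saw both sides of the moving bond as crowded, with the methoxy oxygens O10 and O6 on one ring and H4 and the vinyl arm on the other. The forecaster reasoned that the rings began far from coplanar, since both oxygens would otherwise press on H4 and C5, while some conjugation and a weak attraction between oxygen and the electron-poor hydrogen kept the angle a little short of perpendicular. Passing through the plane, the forecaster saw, forced O10 against H4 and O6 against the vinyl group at the same moment, in either flat form. The forecaster also counted the relief: the five-membered ring splayed its substituents outward, the methyl groups could point away, the vinyl arm could bend aside, and restored conjugation repaid a little. Even so, the hydrogen contact looked stiff to the forecaster, and the contact between oxygen and vinyl carbon looked hard. The forecaster therefore settled on a substantial barrier, though not a locking one.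

Now I open the calculation and follow the turn. At the saddle point C2 faces N9 and C3 faces C8. The twist of one ring against the other reads 4° in the transition structure, against about 60° before the turn and about 65° after the turn. The guess for the twist at the start, 70°, lay about 10° too wide. The dihedral angle C2-C1-C11-C8 is -177° at the transition state. I look along the two edges next. On the edge where C2 faces N9, the closest contact at the saddle point is O10···H4 at 2.00 Å. Where C3 passes C8, the nearest approach is O6···C5 at 2.40 Å. The group joined through C8-C5 turns as well. I check the moving bond and the angle beside it. Before the turn C1-C11 is 1.47 Å, at the saddle point 1.49 Å, after the turn 1.47 Å. The angle C1-C11-C8 runs from 132° through 129° at the saddle to 133°. Now I count the cost. Barriers start from the starting form, as gas-phase electronic energy, where nothing else is named. The turn demands a climb of 30.1 kcal/mol in electronic energy to the saddle point. The barrier belongs to one initial conformer. The guess for the barrier in electronic energy, 18.0 kcal/mol, turned out 12.1 kcal/mol too low. I write down 31.2 kcal/mol as the free energy of activation at 298 K (low modes after Grimme). The potential was trained to match ωB97M-V/def2-TZVPD. Then I book the remaining figures. Counted from the start, the final form is 1.1 kcal/mol higher in electronic energy. I also note a return barrier of 29.0 kcal/mol in electronic energy. In free energy at 298 K, the end minus the start is 1.0 kcal/mol. One ring is symmetric about the axis in the drawing, so a turn in the opposite sense brings equivalent atoms together; it was not computed.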